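Student: How high is the barrier of this step, and how far does that number differ from level to level: `Cc1cc(-c2ccncc2)c[n:1][c:5]1[N:6]=[N+:3]=[N-:8]>>Cc1cc(-c2ccncc2)c[n:1]2[c:5]1[n:6][n:3][n:8]2`?

Tutor: Begin with the bonds. N1-N8 is the new bond. N1 is the ring nitrogen, and N8 is the outer end of the chain N6, N3, N8 that hangs on C5, the ring carbon next to N1. No bond breaks in the drawing. C5-N6 gains double-bond character, and N3-N8, drawn double in the reactant, ends up as a bond inside the new ring. That ring holds N1, C5, N6, N3 and N8, so it has five atoms. The step drawn here, read from left to right, is an azide-tetrazole ring closure.

The saddle point and the minima on both sides were optimised at B3LYP-D3(BJ)/def2-SVP. Every other level in this answer is a single point on those same geometries. That leaves two open questions. How far does the barrier differ from one level to the next? And what is the reaction energy at each of them? One convention comes ahead of any number. What follows is electronic energy at B3LYP-D3(BJ)/def2-SVP in the gas phase, with each barrier counted from the reactant at its lowest located minimum, wherever nothing else is named.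

Take the shifts now, starting with the level that shares its basis set with the geometry's own. From B3LYP-D3(BJ)/def2-SVP to B3LYP/def2-SVP//B3LYP-D3(BJ)/def2-SVP the barrier, counted from the reactant at its lowest located minimum, moves by 0.6 kcal/mol: the two values count as about the same; both barriers are in electronic energy in the gas phase. Two levels remain, each with another functional and another basis set. For the one of them, from B3LYP-D3(BJ)/def2-SVP to ωB97M-V/def2-TZVP//B3LYP-D3(BJ)/def2-SVP the barrier, counted from the reactant at its lowest located minimum, moves by 0.4 kcal/mol: the two values count as about the same; both barriers are in electronic energy in the gas phase. For the other, from B3LYP-D3(BJ)/def2-SVP to ωB97X-D/6-311+G(d,p)//B3LYP-D3(BJ)/def2-SVP the barrier, counted from the reactant at its lowest located minimum, moves by 0.5 kcal/mol: the two values count as about the same; both barriers are in electronic energy in the gas phase.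

Now the barriers themselves, in the same order. To close the ring, the molecule has to cross a barrier that comes to 20.1 kcal/mol in electronic energy above the reactant at its lowest located minimum at B3LYP-D3(BJ)/def2-SVP in the gas phase. The single point with the shared basis set gives a barrier that comes to 20.7 kcal/mol in electronic energy above the reactant at its lowest located minimum at B3LYP/def2-SVP//B3LYP-D3(BJ)/def2-SVP in the gas phase. The next one gives a barrier that comes to 19.7 kcal/mol in electronic energy above the reactant at its lowest located minimum at ωB97M-V/def2-TZVP//B3LYP-D3(BJ)/def2-SVP in the gas phase. The remaining one gives a barrier that comes to 20.6 kcal/mol in electronic energy above the reactant at its lowest located minimum at ωB97X-D/6-311+G(d,p)//B3LYP-D3(BJ)/def2-SVP in the gas phase.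

That leaves the two ends of the step, the open azide chain and the closed ring, taken in the same order of levels. The geometry's own level has a 1.2 kcal/mol reaction energy in electronic energy between the reactant and the product, each at its lowest located minimum at B3LYP-D3(BJ)/def2-SVP in the gas phase. Beside it stands a 1.8 kcal/mol reaction energy in electronic energy between the reactant and the product, each at its lowest located minimum at B3LYP/def2-SVP//B3LYP-D3(BJ)/def2-SVP in the gas phase. The next single point gives a -5.0 kcal/mol reaction energy in electronic energy between the reactant and the product, each at its lowest located minimum at ωB97M-V/def2-TZVP//B3LYP-D3(BJ)/def2-SVP in the gas phase. The remaining one gives a -3.8 kcal/mol reaction energy in electronic energy between the reactant and the product, each at its lowest located minimum at ωB97X-D/6-311+G(d,p)//B3LYP-D3(BJ)/def2-SVP in the gas phase.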